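Start with what sits at the reacting atoms, as drawn: `O=C1CC[N+:4](=[CH2:7])[N-:9]1.FC(F)(F)c1ccc([C:2]#[CH:3])cc1>>O=C1CC[N:4]2[CH2:7][C:2](c3ccc(C(F)(F)F)cc3)=[CH:3][N:9]12`. As drawn, from left to right, this step is a 1,3-dipolar cycloaddition of an azomethine imine to an alkyne. The azomethine imine is a five-membered ring made of a carbonyl carbon, two methylene carbons, N4 and N9. N9 carries the formal negative charge and is bonded to the carbonyl carbon and to N4. N4 carries the formal positive charge, is also bonded to a ring methylene carbon, and holds a double bond to C7. C7 lies outside the ring, a methylene end with two hydrogens and no other substituent. The second molecule is a terminal alkyne: C3 bears one hydrogen, and C2 bears a phenyl ring with a trifluoromethyl group para to the alkyne. Two bonds form. C7-C2 joins the methylene end to the aryl-bearing alkyne carbon, and N9-C3 joins the negatively charged nitrogen to the hydrogen-bearing alkyne carbon. C7-N4 drops to a single bond, and C2-C3 drops to a double bond. New in the product is a five-membered ring of N4, C7, C2, C3 and N9, which shares the nitrogen-nitrogen bond with the original ring. Both nitrogens are now neutral, C7 bears single bonds to N4 and C2 beside its two hydrogens, and N9 bears three single bonds, to the carbonyl carbon, N4 and C3. In this class two molecules meet at the saddle point; its barriers here are measured from the separated molecules, at B3LYP-D3(BJ)/def2-SVP, gas phase, on that level's own geometries and harmonic frequencies. No vibration is ever at rest; what all of them keep at absolute zero is the zero-point energy, and its change enters the barrier. For this step the calculation gives 6.0 kcal/mol in electronic energy and 7.0 kcal/mol with zero-point energy: its correction is +1.0 kcal/mol. With 392 of the class's steps counted the median correction is +1.0 kcal/mol; four in five range from +0.7 kcal/mol to +1.4 kcal/mol; the step told here lies inside that range. Adding 1.0 kcal/mol to the electronic barrier of each of these steps gave the one with zero-point energy to within 0.4 kcal/mol in at least four cases in five: the margin to keep. 6.0 kcal/mol plus 1.0 kcal/mol makes 7.0 kcal/mol; computed: 7.0 kcal/mol; the gap, 0.0 kcal/mol, lies inside the margin.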